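Start with the two drawings. The methoxy member is `CO[C:3]1=[C:5](C)[C@:11]2(OC)[CH:8]=[CH:2][C@H:10]1[O:9][C:6]2=O` and the methyl member is `CO[C:3]1=[C:5](C)[C@@:11]2(C)[CH:8]=[CH:2][C@@H:10]1[O:9][C:6]2=O`. Both are bridged lactones, and the only difference is the group on the bridgehead carbon C11: a methoxy group in one, a methyl group in the other. C11 is also bonded to the carbonyl carbon C6. At the other bridgehead, C10 carries the ring oxygen O9 and sits beside C3, which bears a methoxy group in both members. C5, between C3 and C11, bears a methyl group in both.

Drawn for the methoxy member, the reaction is `CO[C@@:11]12[CH:8]=[CH:2][C@@H:10]([O:9][C:6]1=O)[C:3](OC)=[C:5]2C>>CO[c:11]1[cH:8][cH:2][cH:10][c:3](OC)[c:5]1C.O=[C:6]=[O:9]`. Two bonds break, C11-C6 and C10-O9, carbon dioxide leaves, and a benzene ring remains. The methyl member loses carbon dioxide the same way. The varied group therefore stands directly on an atom that loses a bond.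

From the drawings alone, the forecaster reasoned that the oxygen lone pair of the methoxy group would push electrons into C11 as C11 let go of C6. It thought that the same group would weaken C11-C6 already in the reactant. A methyl group on C11 should give only weaker help. The methoxy group on C3 should count equally in both members. The forecaster concluded that the methoxy member would have the lower barrier and guessed a size for the gap.

Barriers are counted from the minimum at the reactant end of the path; unless something else is named they are given in electronic energy, in the gas phase, at ωB97M-V/def2-TZVP//B3LYP-D3(BJ)/def2-SVP. The blind forecast that the methoxy member would have the lower barrier holds: the barrier in electronic energy above the minimum at the reactant end of the path at ωB97M-V/def2-TZVP//B3LYP-D3(BJ)/def2-SVP in the gas phase for the methyl member, 19.0 kcal/mol, is higher than that for the methoxy member, 17.2 kcal/mol. On the size of the gap, the blind forecast of 3.0 kcal/mol for the gap by which the methoxy member would lie below the other, both barriers taken in electronic energy above the minimum at the reactant end of the path at ωB97M-V/def2-TZVP//B3LYP-D3(BJ)/def2-SVP in the gas phase, came out 1.2 kcal/mol too large, which counts as a hit. From one member to the other, the barrier in electronic energy above the minimum at the reactant end of the path at ωB97M-V/def2-TZVP//B3LYP-D3(BJ)/def2-SVP in the gas phase of the methoxy member lies 1.8 kcal/mol below that of the methyl member.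

Now to each member's transition state. Charges are IAO charges and bond orders are Wiberg bond orders in the IAO basis, at B3LYP-D3(BJ)/def2-SVP. Take the breaking bonds in turn, starting with C11-C6, on the carbon that carries the varied group, and then C10-O9 at the far bridgehead. C10-O9 is further along than C11-C6 at the transition state of the methoxy member, and at the transition state of the methyl member, C11-C6 is less advanced than C10-O9. Along the path, the transition state is early in both members. The two members are about the same in the mean share of their change in bond order that the two breaking bonds have made, the charge on C10, the charge on O9 and the charge on C6, all at the transition state.

At C11 itself, the carbon that carries the varied group, the charge on C11 at the transition state of the methoxy member, 0.16 e, is more positive than that at the transition state of the methyl member, -0.02 e. Next is how evenly the two bonds change. The methoxy member shows a synchronicity of 0.76 at the transition state of the methoxy member, and the methyl member shows a synchronicity of 0.71 at the transition state of the methyl member.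

Both paths end at a benzene ring and free carbon dioxide, and there the reaction energy in electronic energy between the minima at the two ends of the path at ωB97M-V/def2-TZVP//B3LYP-D3(BJ)/def2-SVP in the gas phase for the methyl member, -49.5 kcal/mol, is higher than that for the methoxy member, -54.8 kcal/mol. One more pair of barriers remains. The methoxy member has a barrier of 12.3 kcal/mol in electronic energy above the minimum at the reactant end of the path at B3LYP-D3(BJ)/def2-SVP in the gas phase for the methoxy member. The methyl member has a barrier of 14.0 kcal/mol in electronic energy above the minimum at the reactant end of the path at B3LYP-D3(BJ)/def2-SVP in the gas phase for the methyl member.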